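Follow the reaction `[N-:3]=[N+:6]=[O:1].C/[CH:4]=[CH:5]\C1OCCO1>>C[C@H:4]1[N:3]=[N:6][O:1][C@H:5]1C1OCCO1` from its reactant end to its product end, and say where the transition state lies and how high the barrier is.

Two bonds have to be made, O1-C5 and N3-C4. No bond is drawn as broken outright, but C5-C4 drops to a single bond and O1-N6 drops to a single bond. As drawn, N3-N6 is a double bond on both sides of the arrow.

The left side holds two molecules. In `[N-:3]=[N+:6]=[O:1]` the chain of three atoms runs N3, N6, O1, with the formal negative charge on N3 and the formal positive charge on N6. In `C/[CH:4]=[CH:5]\C1OCCO1` the double bond joins C4, which bears a methyl group, to C5, which bears a ring with two oxygens. Each new bond joins one end of the chain to one carbon of that double bond: O1 goes to C5 and N3 goes to C4. N6 takes no new bond and stays between N3 and O1. On the right, C4, N3, N6, O1 and C5 stand in one ring of five atoms. C4 and C5 each keep their one hydrogen and their substituent, and the ring with two oxygens stays as drawn.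

As drawn, from left to right, this step is a 1,3-dipolar cycloaddition of nitrous oxide to an alkene.

Here the level is B3LYP-D3(BJ)/def2-SVP in the gas phase, energies are told in electronic energy and a barrier is measured from the complex of the two partners, save where something else is named. Bond orders are Wiberg bond orders in the IAO basis.

The pairs to watch are O1 with C5 and N3 with C4: 3% into the stretch of the path in which the bonds change, the electronic energy at B3LYP-D3(BJ)/def2-SVP in the gas phase stands at 14.9 kcal/mol above the complex of the two partners; O1-C5 is 2.46 Å long (bond order 0.05), N3-C4 is 2.45 Å long (0.06).

Where does the transition state lie? 44% of the stretch of the path in which the bonds change lies before the transition state.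

How high does the path stand at that point? There the calculation finds a 27.4 kcal/mol barrier above the complex of the two partners, in electronic energy at B3LYP-D3(BJ)/def2-SVP in the gas phase. Beside it stands a 32.0 kcal/mol barrier above the complex of the two partners, in electronic energy at ωB97M-V/def2-TZVP//B3LYP-D3(BJ)/def2-SVP in the gas phase.

How far have the two new bonds come at the transition state? The two forming bonds have made 39% of their change in bond order at the transition state, on average: by that measure (under 40% early, over 60% late) it is early; where it lies on the way, in per cent of the stretch, is another measure.

Along the path the bonds change in one stage.

O1-C5 and N3-C4 are the bonds to read once more: 76% into the stretch of the path in which the bonds change, the electronic energy at B3LYP-D3(BJ)/def2-SVP in the gas phase stands at 15.6 kcal/mol above the complex of the two partners; O1-C5 is 1.82 Å long (bond order 0.66), N3-C4 is 1.70 Å long (0.80).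

The path goes on beyond the point at 76% of that stretch: the energy there is still 21.5 kcal/mol above the minimum at the product end of the path. For the whole step the calculation finds a reaction energy that comes to -5.9 kcal/mol between the minima at the two ends of the path, in electronic energy at B3LYP-D3(BJ)/def2-SVP in the gas phase.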